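`O=[S@@:3]1[CH2:9][C:1](c2ncco2)=[CH:2][CH2:7][O:5]1>>O=[S:3]=[O:5].c1coc([C:1](=[CH2:9])[CH:2]=[CH2:7])n1`

`O=[S@@:3]1[CH2:9][CH:1]=[CH:2][CH2:7][O:5]1>>O=[S:3]=[O:5].[CH2:9]=[CH:1][CH:2]=[CH2:7]`

Each of the two reactions drawn here, read from left to right, is a retro-hetero-Diels-Alder loss of sulfur dioxide from a sultine to a diene.

One change between the two structures: C1 carries an oxazol-2-yl group in the oxazol-2-yl member and a hydrogen in the hydrogen member. The rest of the drawing is the same. Each reactant is a six-membered ring running S3, C9, C1, C2, C7, O5 and back to S3. S3 also holds an oxygen outside the ring, C9 and C7 are methylene carbons, and C1-C2 is the ring's double bond. The oxazol-2-yl group is a five-membered ring with one nitrogen and one oxygen, attached through the carbon between those two.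

Same bond changes in both members: C9-S3 breaks and C7-O5 breaks. C1-C2 drops to a single bond, and C9-C1 and C2-C7 each rise to a double bond. O5-S3 rises to a double bond. The changed group therefore sits on a carbon whose own bond orders change, directly next to C9, the carbon that parts from S3.

Products: both members give sulfur dioxide, built from S3, O5 and the outer oxygen. The carbon chain C9, C1, C2, C7 leaves as the diene, carrying the oxazol-2-yl group on C1 in the oxazol-2-yl member and a hydrogen there in the hydrogen member.

Both kinds of energy rest on the geometries computed at B3LYP-D3(BJ)/def2-SVP, and the harmonic frequencies are computed there too; the level and the medium stay the same throughout: B3LYP-D3(BJ)/def2-SVP, in the gas phase; at 1.0 kcal/mol or less a gap counts as too close to call; both members' barriers are counted from the reactant at its lowest located minimum; the free energies are for 298.15 K, each molecule taken as an ideal gas at 1 atm. Each member's transition state is the exo one; the endo paths are not compared here.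

In electronic energy the calculation gives 22.5 kcal/mol for the oxazol-2-yl member and 21.2 kcal/mol for the hydrogen member; the hydrogen member's is the lower by 1.3 kcal/mol.

In free energy, the oxazol-2-yl member has a barrier of 20.3 kcal/mol and the hydrogen member one of 19.2 kcal/mol: the two lie 1.1 kcal/mol apart, and the hydrogen member has the lower barrier.

With the change of the kind of energy the oxazol-2-yl member's barrier moves by -2.2 kcal/mol and the hydrogen member's by -2.0 kcal/mol; the hydrogen member's barrier less the oxazol-2-yl member's makes a gap of -1.3 kcal/mol before the change and of -1.1 kcal/mol after, a move of 0.2 kcal/mol.

Among 240 counted pairs that 221 reactions of the class form, a single barrier moves by a median of 2.0 kcal/mol, the gap of a pair by a median of 0.3 kcal/mol, signs left aside; eight of ten gaps stay within 0.6 kcal/mol; the order that is called in electronic energy, in 117 pairs, stands in free energy in 109, is turned round in none and is too close to call in 8; the count takes in this pair too.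

As for a further pair of this class, the gap in electronic energy stands for the gap in free energy, give or take 0.6 kcal/mol in eight cases of ten; a barrier by itself moves by 2.0 kcal/mol in the median, at least twice as far as a gap (0.3 kcal/mol); what is counted is what the change of the kind of energy does to a pair's gap, not the error of the harmonic treatment.

With 0.2 kcal/mol, the move of this pair's gap lies within the allowance of 0.6 kcal/mol; the order of the two holds, with the hydrogen member the lower in electronic energy as in free energy.

How often such an estimate holds was counted on some computed cases of the class; for further cases it may hold less often.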